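Right, the bonds first, and here is the reaction they belong to: `CC/[C:1]([CH-:2][N+:9](C)=[CH2:7])=[C:8](\C)[CH3:10]>>CC/[C:1](=[CH:2]/[N:9](C)[CH3:7])[C:8](C)=[CH2:10]`. One bond to hydrogen breaks, H10-C10, and one forms, H10-C7.

As drawn, from left to right, this step is a [1,6] shift of hydrogen from a methyl group, cis to the dipole on the far carbon of the vinyl group, to the methylene end of a vinyl azomethine ylide, giving an N-methyl-1-aminodiene.

What else can you read off the drawing? Walk the chain: C10 sits on C8, C8 is joined to C1, C1 to C2, C2 to N9, and N9 to C7, so H10 travels between the two ends of a chain of six atoms. Where are the charges? In the reactant N9 carries a formal plus and C2 a formal minus, and the product carries neither. The drawing changes along the chain as well: C10-C8 rises to a double bond, C1-C2 rises to a double bond, C8-C1 drops to a single bond and N9-C7 drops to a single bond.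

Where does the calculation come in? The saddle point of this step and the minima on both sides were optimised at B3LYP-D3(BJ)/def2-SVP in the gas phase, and every other level here is a single point on those geometries. Two questions are open for you now. How high is the barrier to moving H10 from C10 to C7? And how far does that number differ from one level to another?

For the energies, what follows is electronic energy at B3LYP-D3(BJ)/def2-SVP in the gas phase, with each barrier counted from the reactant at its lowest located minimum, wherever nothing else is named.

Take the shifts in turn, beginning with a change of basis set alone: in electronic energy in the gas phase, the change from B3LYP-D3(BJ)/def2-SVP to B3LYP-D3(BJ)/def2-TZVP//B3LYP-D3(BJ)/def2-SVP raises the barrier, counted from the reactant at its lowest located minimum, by 2.3 kcal/mol. Next come a new functional and a new basis set at once: in electronic energy in the gas phase, the change from B3LYP-D3(BJ)/def2-SVP to M06-2X/6-31G(d)//B3LYP-D3(BJ)/def2-SVP raises the barrier, counted from the reactant at its lowest located minimum, by 1.1 kcal/mol. The same functional on a further basis set is the next case: in electronic energy in the gas phase, the change from B3LYP-D3(BJ)/def2-SVP to M06-2X/def2-TZVP//B3LYP-D3(BJ)/def2-SVP raises the barrier, counted from the reactant at its lowest located minimum, by 3.4 kcal/mol. Last, take a third functional on the original basis set: in electronic energy in the gas phase, the change from B3LYP-D3(BJ)/def2-SVP to ωB97X-D/def2-SVP//B3LYP-D3(BJ)/def2-SVP moves the barrier, counted from the reactant at its lowest located minimum, by 0.2 kcal/mol: the two values count as about the same.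

Now the barriers themselves, in the same order of levels, with the geometry's own level in front. On the geometries optimised at B3LYP-D3(BJ)/def2-SVP, the saddle point's and those of the minima on both sides, the barrier in electronic energy above the reactant at its lowest located minimum in the gas phase comes to 4.1 kcal/mol at B3LYP-D3(BJ)/def2-SVP, 6.4 kcal/mol at B3LYP-D3(BJ)/def2-TZVP, 5.2 kcal/mol at M06-2X/6-31G(d), 7.5 kcal/mol at M06-2X/def2-TZVP and 4.3 kcal/mol at ωB97X-D/def2-SVP.

And the far end of the path? Set the product against the reactant, level by level, in that same order.

Start where the geometries were found, with a reaction energy of -22.2 kcal/mol between the reactant and the product, each at its lowest located minimum, in electronic energy at B3LYP-D3(BJ)/def2-SVP in the gas phase. The change of basis set gives a reaction energy of -21.4 kcal/mol between the reactant and the product, each at its lowest located minimum, in electronic energy at B3LYP-D3(BJ)/def2-TZVP//B3LYP-D3(BJ)/def2-SVP in the gas phase. The second functional contributes a reaction energy of -26.2 kcal/mol between the reactant and the product, each at its lowest located minimum, in electronic energy at M06-2X/6-31G(d)//B3LYP-D3(BJ)/def2-SVP in the gas phase, and on its further basis set you read a reaction energy of -24.3 kcal/mol between the reactant and the product, each at its lowest located minimum, in electronic energy at M06-2X/def2-TZVP//B3LYP-D3(BJ)/def2-SVP in the gas phase. The row closes with a reaction energy of -25.4 kcal/mol between the reactant and the product, each at its lowest located minimum, in electronic energy at ωB97X-D/def2-SVP//B3LYP-D3(BJ)/def2-SVP in the gas phase.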